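Question: for the step `C[Si](C)(C)C[C:6](=[CH2:5])[CH2:3][N:9]=[N+:8]=[N-:2]>>C[Si](C)(C)C[C:6]([CH2:5][N:2]=[N+:8]=[N-:9])=[CH2:3]`, how far does the barrier of this one saddle point differ from level to level of theory?

N2-C5 forms and N9-C3 breaks. N9 is the azide nitrogen held on the methylene carbon C3, and N2 is the terminal nitrogen of the same chain, joined to N9 through N8. C3 and C5 are both attached to C6, which also carries the trimethylsilylmethyl group. In the product C3-C6 rises to a double bond and C6-C5 drops to a single bond; C5 carries the azide through N2, and N9 has become the terminal nitrogen. As drawn, from left to right, this step is a [3,3]-sigmatropic shift of an allylic azide (Winstein rearrangement). The molecules on the two sides of this step are the same, though atoms have changed places: the step is degenerate.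

The saddle point and the minima on both sides were optimised at B3LYP-D3(BJ)/def2-SVP, and each other level here is a single point on those geometries. What does each of those levels do to the barrier? How high is the barrier at each level? And what is the reaction energy at each? For the energies, what follows is electronic energy at B3LYP-D3(BJ)/def2-SVP in the gas phase, with each barrier counted from the reactant at its lowest located minimum, wherever nothing else is named.

The shifts come first. The first level to take has the functional of the geometries and a different basis set. Set against B3LYP-D3(BJ)/def2-SVP, B3LYP-D3(BJ)/def2-TZVP//B3LYP-D3(BJ)/def2-SVP lowers the barrier, counted from the reactant at its lowest located minimum, by 1.6 kcal/mol; both barriers are in electronic energy in the gas phase. The second has the basis set of the geometries and a different functional. Set against B3LYP-D3(BJ)/def2-SVP, PBE0-D3(BJ)/def2-SVP//B3LYP-D3(BJ)/def2-SVP raises the barrier, counted from the reactant at its lowest located minimum, by 2.8 kcal/mol; both barriers are in electronic energy in the gas phase.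

Now the barriers themselves, in the same order of levels. The optimised structures give a barrier of 24.8 kcal/mol at B3LYP-D3(BJ)/def2-SVP in the gas phase, in electronic energy, above the reactant at its lowest located minimum. The first single point gives a barrier of 23.2 kcal/mol at B3LYP-D3(BJ)/def2-TZVP//B3LYP-D3(BJ)/def2-SVP in the gas phase, in electronic energy, above the reactant at its lowest located minimum. The second single point gives a barrier of 27.6 kcal/mol at PBE0-D3(BJ)/def2-SVP//B3LYP-D3(BJ)/def2-SVP in the gas phase, in electronic energy, above the reactant at its lowest located minimum.

There remains the energy between the two ends of the step, again in that order. The optimised minima yield a 0.0 kcal/mol reaction energy at B3LYP-D3(BJ)/def2-SVP in the gas phase, in electronic energy, between the reactant and the product, each at its lowest located minimum. The first single point yields a 0.0 kcal/mol reaction energy at B3LYP-D3(BJ)/def2-TZVP//B3LYP-D3(BJ)/def2-SVP in the gas phase, in electronic energy, between the reactant and the product, each at its lowest located minimum. The second single point yields a 0.0 kcal/mol reaction energy at PBE0-D3(BJ)/def2-SVP//B3LYP-D3(BJ)/def2-SVP in the gas phase, in electronic energy, between the reactant and the product, each at its lowest located minimum.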